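`C[C@@:6]1(C#N)[CH2:4][CH:9]=[N:1]1`

C6 carries a methyl group and a cyano group, and it is bonded to N1 and to the methylene carbon C4. Next door, C9 carries one hydrogen, is bonded to C4 and is double-bonded to N1. All of this sits in a four-membered ring. The reaction as drawn is `C[C@@:6]1(C#N)[CH2:4][CH:9]=[N:1]1>>C/[C:6](C#N)=[N:1]\[CH:9]=[CH2:4]`. As drawn, from left to right, this step is a four-electron ring opening of a 1-azetine. Reading across the arrow, C4-C6 breaks. C4-C9 rises to a double bond, N1-C6 rises to a double bond, and C9-N1 drops to a single bond. The methyl and cyano groups stay on C6.

How high is the saddle point between these two structures? What happens to that figure when the kind of energy changes? From where is it counted, and where does the step end?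

To put a figure on that climb, barriers are counted from the reactant at its lowest located minimum; unless something else is named they are given in electronic energy, in the gas phase, at ωB97M-V/def2-TZVP//B3LYP-D3(BJ)/def2-SVP. The calculation places the ring opening at a barrier of 40.2 kcal/mol in electronic energy above the reactant at its lowest located minimum at ωB97M-V/def2-TZVP//B3LYP-D3(BJ)/def2-SVP in the gas phase. Zero-point energy comes next, and the step then stands at a barrier of 38.6 kcal/mol in electronic energy with zero-point energy above the reactant at its lowest located minimum at ωB97M-V/def2-TZVP//B3LYP-D3(BJ)/def2-SVP in the gas phase. Moving on to enthalpy, the step has a barrier of 38.6 kcal/mol in enthalpy above the reactant at its lowest located minimum at ωB97M-V/def2-TZVP//B3LYP-D3(BJ)/def2-SVP in the gas phase. Free energy is the next stop, where the ring opening shows a barrier of 38.6 kcal/mol in free energy (harmonic, 1 atm) above the reactant at its lowest located minimum at ωB97M-V/def2-TZVP//B3LYP-D3(BJ)/def2-SVP in the gas phase. The treatment of the low modes is the next setting, and with it the step carries a barrier of 38.6 kcal/mol in free energy (low modes after Grimme, 1 atm) above the reactant at its lowest located minimum at ωB97M-V/def2-TZVP//B3LYP-D3(BJ)/def2-SVP in the gas phase. For that correction on its own, going from electronic energy to free energy (low modes after Grimme, 1 atm) at B3LYP-D3(BJ)/def2-SVP in the gas phase lowers the barrier, counted from the reactant at its lowest located minimum, by 1.6 kcal/mol.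

The standard state is the reference pressure or concentration to which a free energy is tied. With the other standard state, the harmonic treatment gives a barrier of 38.6 kcal/mol in free energy (harmonic, 1 M) above the reactant at its lowest located minimum at ωB97M-V/def2-TZVP//B3LYP-D3(BJ)/def2-SVP in the gas phase. Changing both settings, the ring opening has a barrier of 38.6 kcal/mol in free energy (low modes after Grimme, 1 M) above the reactant at its lowest located minimum at ωB97M-V/def2-TZVP//B3LYP-D3(BJ)/def2-SVP in the gas phase.

One molecule goes in, which leaves the question of where the count starts. The reactant end of the path is a starting point of its own, and from there the calculation shows a barrier of 40.2 kcal/mol in electronic energy above the minimum at the reactant end of the path at ωB97M-V/def2-TZVP//B3LYP-D3(BJ)/def2-SVP in the gas phase.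

Now to where the step leads. The step shows a -7.7 kcal/mol reaction energy in electronic energy between the minima at the two ends of the path at B3LYP-D3(BJ)/def2-SVP in the gas phase. The step also has a -1.6 kcal/mol reaction energy in electronic energy between the minima at the two ends of the path at ωB97M-V/def2-TZVP//B3LYP-D3(BJ)/def2-SVP in the gas phase.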